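Looking at the two structures, the forecaster thought at once of a backside displacement at a saturated carbon. Let us put them on the board: `[Br-:3].COC(=O)[CH2:7][Br:4]>>COC(=O)[CH2:7][Br:3].[Br-:4]`. Reading the drawing, bromide Br3 comes in at the methylene carbon C7, which carries the ester group, two hydrogens and the other bromine. The Br3-C7 bond forms. The C7-Br4 bond breaks. What goes in and what comes out are the same pair of species with the bromine labels exchanged.

The forecaster reasoned that identical entering and leaving groups should leave nothing to tilt the saddle point toward either side. It expected two equal carbon-bromine distances and a position midway between reactant and product. For those distances, the forecaster argued that bromine's size should make the partial bonds long, and it guessed a stretch beyond the ordinary single bond for each. On the barrier, the forecaster assumed a start from an ion-molecule complex, so that the cost of pulling bromide in from there would be included. It thought that the carbonyl group next to C7 could overlap with the developing orbital on the central carbon and spread out the charge there, and it expected this to bring the barrier below that of a plain primary bromide exchange.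

Now we go through the calculation, geometry before energy. For names, partner A is `[Br-]`, which bears Br3, and partner B is `COC(=O)CBr`, which bears Br4 and C7. We start with the bond that is there from the outset, and the optimised structure has C7-Br4 at 1.98 Å at the reactant end of the path. At the saddle point we find Br3-C7 at 2.52 Å at the transition state. On this entering bond, the forecast of 2.48 Å for Br3-C7 is 0.04 Å shorter than the calculated value and counts as a hit. The leaving side comes next, with C7-Br4 at 2.52 Å. The forecast of 2.48 Å for C7-Br4 is 0.04 Å shorter than the calculated value and counts as a hit.

How far along is the exchange at that point? A word on definitions: by bond order is meant the Wiberg bond order in the IAO basis, by charge the IAO charge, at B3LYP-D3(BJ)/ma-def2-SVP (with p functions on hydrogen). On the entering side, Br3-C7 has made 44% of its change in bond order at the transition state; on the leaving side, C7-Br4 has made 55% of its change in bond order. Averaged over both, the two forming and breaking bonds have made 50% of their change in bond order on average. The motion across the top belongs to a single imaginary frequency of 376i cm-1, and in it Br3-C7 makes up 50% of the stretching of the two forming and breaking bonds in the imaginary mode. We also note where the charge sits: the incoming bromine goes from a charge of -0.97 e on Br3 at the reactant end of the path to a charge of -0.58 e on Br3 at the transition state. As to where the saddle point lies, the blind forecast that the transition state would be central holds: the saddle point is central.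

That leaves the height of the climb. Our convention on the board: energies are given in electronic energy at ωB97M-V/def2-TZVP//B3LYP-D3(BJ)/ma-def2-SVP (with p functions on hydrogen) in a conductor-like polarizable continuum model of acetonitrile, unless something else is named, and a barrier is counted from the complex of the two partners; the geometries were optimised in that medium too. The two ends of the path are linked by a 0.0 kcal/mol reaction energy in electronic energy between the minima at the two ends of the path at ωB97M-V/def2-TZVP//B3LYP-D3(BJ)/ma-def2-SVP (with p functions on hydrogen) in a conductor-like polarizable continuum model of acetonitrile. Between them the computed profile has a barrier of 18.6 kcal/mol in electronic energy above the complex of the two partners at ωB97M-V/def2-TZVP//B3LYP-D3(BJ)/ma-def2-SVP (with p functions on hydrogen) in a conductor-like polarizable continuum model of acetonitrile. Set against that number, the blind forecast of 14.0 kcal/mol for the barrier in electronic energy above the complex of the two partners at ωB97M-V/def2-TZVP//B3LYP-D3(BJ)/ma-def2-SVP (with p functions on hydrogen) in a conductor-like polarizable continuum model of acetonitrile lies 4.6 kcal/mol under the calculated value.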